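`O=[C:6]=[C:5](Br)Br.C[C:7]#[CH:1]>>C[C:7]1=[CH:1][C:5](Br)(Br)[C:6]1=O`

`COC[C:5](COC)=[C:6]=O.C[C:7]#[CH:1]>>COC[C:5]1(COC)[C:6](=O)[C:7](C)=[CH:1]1`

Each of the two reactions drawn here, read from left to right, is a [2+2] cycloaddition of a ketene with an alkyne to a cyclobutenone.

The one change between the two structures sits on C5: the bromo member carries two bromine atoms there, the methoxymethyl member two methoxymethyl groups. Each methoxymethyl group is joined to C5 through its methylene carbon, with an ether oxygen and then a methyl group beyond it. Everything else in the drawings is shared. In each ketene, C6 is the central carbon, double-bonded to the oxygen on one side and to C5 on the other. The partner in both members is propyne, whose triple bond runs between C7, which bears a methyl group, and C1, which bears a hydrogen. Two new bonds form: C5-C1 and C6-C7. As drawn, no bond breaks. C5-C6 drops to a single bond, and C7-C1 drops to a double bond. The changed groups stand directly on C5, an atom that takes one of the new bonds, and they stay on it in the products. Each product is a cyclobutenone, a four-membered ring with a ketone in it. Its ring atoms run C5, C6, C7, C1, with the carbonyl at C6, the methyl group on C7 and the hydrogen on C1.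

The two barriers have the same kind of zero: the separated molecules; each structure is the one optimised at B3LYP-D3(BJ)/def2-SVP, whatever the level of its energy; every barrier below is an electronic energy in the gas phase; which barrier is the lower is said only for gaps over 1.0 kcal/mol.

For the bromo member the barrier at B3LYP-D3(BJ)/def2-SVP is 16.8 kcal/mol, for the methoxymethyl member it is 25.9 kcal/mol; between the two lies a gap of 9.1 kcal/mol, the bromo member being the lower.

The bromo member comes to a barrier of 23.1 kcal/mol at ωB97M-V/def2-TZVP, the methoxymethyl member to one of 32.3 kcal/mol, a gap of 9.2 kcal/mol with the bromo member as the lower.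

Going from B3LYP-D3(BJ)/def2-SVP to ωB97M-V/def2-TZVP, the barrier of the bromo member moves by +6.3 kcal/mol, that of the methoxymethyl member by +6.4 kcal/mol; taken as the methoxymethyl member's barrier less the bromo member's, the gap is +9.1 kcal/mol at B3LYP-D3(BJ)/def2-SVP and +9.2 kcal/mol at ωB97M-V/def2-TZVP, a move of 0.1 kcal/mol.

Across 60 counted pairs of 53 reactions in this class, barriers move by 6.4 kcal/mol in the median, gaps by 0.9 kcal/mol, each taken without its sign; in eight of ten pairs the gap moves by 1.8 kcal/mol at most; of the 50 pairs whose gap is called at B3LYP-D3(BJ)/def2-SVP, the order at ωB97M-V/def2-TZVP is the same in 47, the reverse in none and too close to call in 3; this pair is one of those counted.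

Turning to a further pair of the class, the gap at ωB97M-V/def2-TZVP is estimated as the gap at B3LYP-D3(BJ)/def2-SVP, plus or minus 1.8 kcal/mol in eight cases of ten; a barrier by itself moves by 6.4 kcal/mol in the median, at least twice as far as a gap (0.9 kcal/mol); these numbers are on the change of level alone, not on how true either level is.

For this pair the gap's move is 0.1 kcal/mol: within the 1.8 kcal/mol that covers eight cases of ten; and the order stands: the lower barrier is the bromo member's at B3LYP-D3(BJ)/def2-SVP and at ωB97M-V/def2-TZVP.

How often such an estimate holds was counted on some computed cases of the class; for further cases it may hold less often.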